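What did the forecaster have to go on? The drawn structures, the list of bonds that change, and the question. It had no energy, no length and no charge from any calculation.

The structures say this. The reactant `Cc1c[o:4][c:8]([OH:5])[c:3]1O` is a five-membered ring that holds the oxygen O4. O4 is bonded to C8, which bears the hydroxyl oxygen O5. Next to C8 in the ring stands C3, which bears a hydroxyl group of its own, and beyond C3 comes the carbon with the methyl group. In the product `[H]/[O+:5]=[C-:8]/[C:3]1(O)C(C)=C[O:4]1` the ring has four members. C8-O4 breaks, C3-O4 forms, and C8 now stands outside the ring, bonded only to C3 and O5. The whole step reads `Cc1c[o:4][c:8]([OH:5])[c:3]1O>>[H]/[O+:5]=[C-:8]/[C:3]1(O)C(C)=C[O:4]1`. O4 moves from one carbon to its neighbour, so the reacting atoms C3, C8 and O4 make a ring of three atoms at the saddle point.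

How would one reason from that alone? The forecaster reasoned that the stabilisation of the five-membered ring would be destroyed. It reasoned that a small ring containing oxygen would have to be built at a cost. It thought that C8 would end up as a divalent carbon supported only by the lone pair of its hydroxyl group. The two hydroxyl groups were expected to help a little, and the forecaster judged that they would not make up for these costs. The forecaster therefore expected a very high barrier, above what ordinary shifts of this kind cost. The forecaster pictured O4 walking across the bond between C3 and C8 through a bridged arrangement. The forecaster argued that the transition state should look like the product, since the product should lie high above the reactant. The new bond was expected to be close to a stretched single bond already. The old bond was expected to be stretched beyond its reactant length but still partly in place.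

What has to be known to test this? The geometry comes to mind at once. Where does C3-O4 stand at the saddle point? The optimised structure has C3-O4 measuring 1.88 Å at the transition state, beside C3-O4 measuring 1.50 Å at the product end of the path. The blind forecast of 1.72 Å for C3-O4 at the transition state was 0.16 Å too short.

And the bond that is given up? The path begins with C8-O4 measuring 1.37 Å at the reactant end of the path, and the saddle point shows C8-O4 measuring 2.21 Å at the transition state. As for this second distance, the forecast of 1.84 Å for C8-O4 was 0.37 Å too short.

Lengths alone do not tell how far each bond has changed, and for that a convention is needed: charges are IAO charges and bond orders are Wiberg bond orders in the IAO basis, at B3LYP-D3(BJ)/def2-SVP. In the calculation, C3-O4 stands at 52% of its change in bond order at the transition state, while C8-O4 stands at 86% of its change in bond order. At the transition state, C8-O4 is further along than C3-O4. Over both bonds, the two forming and breaking bonds have made 69% of their change in bond order on average at the transition state. On the position of the saddle point along the path, the blind forecast that the transition state would be late holds: this is a late transition state.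

Does the charge move along with O4? The ring oxygen goes from O4 with a charge of -0.26 e at the reactant end of the path to O4 with a charge of -0.42 e at the transition state. For the carbon that is left, the calculation finds C8 with a charge of 0.29 e at the reactant end of the path and then C8 with a charge of -0.07 e at the transition state. The carbon that receives the oxygen goes from C3 with a charge of 0.10 e at the reactant end of the path to C3 with a charge of 0.37 e at the transition state.

How high, finally, is the climb, and where does the path end? A word on the convention: energies are given in electronic energy at ωB97M-V/def2-TZVP//B3LYP-D3(BJ)/def2-SVP in the gas phase, unless something else is named, and a barrier is counted from the minimum at the reactant end of the path. The product end is reached with a reaction energy in electronic energy between the minima at the two ends of the path at ωB97M-V/def2-TZVP//B3LYP-D3(BJ)/def2-SVP in the gas phase that comes to 74.5 kcal/mol. The saddle point stands for an 86.6 kcal/mol barrier in electronic energy above the minimum at the reactant end of the path at ωB97M-V/def2-TZVP//B3LYP-D3(BJ)/def2-SVP in the gas phase. The blind forecast of 66.0 kcal/mol for the barrier in electronic energy above the minimum at the reactant end of the path at ωB97M-V/def2-TZVP//B3LYP-D3(BJ)/def2-SVP in the gas phase was 20.6 kcal/mol too low.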